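Here is the step on the board: `O=[C:4]([C@H]1C(C1(CC)CC)(Cl)Cl)[O-:9].[Br:7][CH2:2]c1ccc(cc1)F>>[C:4]([C@H]1C(C1(CC)CC)(Cl)Cl)([O:9][CH2:2]c1ccc(F)cc1)=O.[Br-:7]`. The forecaster thought of O9 attacking C2 from the side opposite the bromine, with Br7 leaving as bromide. As drawn, the step is a substitution of halide by a carboxylate.

Let us read the drawing. The substrate carries its charge on O9, in a carboxylate on a three-membered ring with two chlorines and two ethyl groups. The fluorobenzyl bromide has Br7 on C2, a methylene carbon joined to a fluorinated benzene ring. Between left and right the O9-C2 bond forms and the C2-Br7 bond breaks.

Now we go back to the forecaster's reasoning. It reasoned that bromide was a far weaker base than a carboxylate and that a strong ester bond was gained. It concluded that the step should be clearly exothermic and the transition state early. The forecaster argued that the electron-withdrawing ring should make the carboxylate slightly less reactive and the barrier slightly greater. It judged that the diethyl-substituted ring carbon should have little effect at C2, a primary carbon. It pictured the aryl ring stabilising the transition state by conjugation at C2. It expected both partial bonds to be fairly long. It thought the bare anion should be strongly nucleophilic and the intrinsic barrier modest. It expected the transition state to cost some of the contact stabilisation between the bound partners. It guessed a free energy barrier on those grounds, with entropy contributing little. The forming O9-C2 bond should stay long, it reasoned, and the C2-Br7 bond should stretch from its normal length.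

We turn to the calculation. The scale is gas-phase free energy (1 atm, 298 K, low modes treated after Grimme), from the two partners' complex, unless noted. The origin of the energies and geometries is the neural network potential OrbMol v2.

What does the barrier come to? The computation returns a 12.8 kcal/mol barrier. The blind guess of 11.0 kcal/mol for the barrier proved 1.8 kcal/mol too low. The barrier rests on one starting conformer.

We need terms for the bonds: bond orders (Wiberg) and charges come from GFN2-xTB. Let us look at the two partners. The substrate has given up charge at the transition state, and the fluorobenzyl bromide has taken up charge at the saddle point.

On the carboxylate side, the computed structure shows a C4-O9 bond order of 1.40 in the transition state and an O9-C2 bond order of 0.27. For this new contact we set two distances side by side: an O9-C2 distance of 1.45 Å at the product end of the path and an O9-C2 distance of 2.07 Å at the saddle point. The guess of 2.07 Å for O9-C2 proved right to the printed digit.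

On the bromide side, we read a C2-Br7 bond order of 0.51. The two distances for this bond are a C2-Br7 distance of 1.98 Å at the reactant end of the path and a C2-Br7 distance of 2.45 Å at the saddle point. The guess of 2.33 Å for C2-Br7 came out 0.12 Å too short. The potential was fitted to ωB97M-V in def2-TZVPD.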